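Begin at the reactant end of the path, before any bond has started to change, and read the step as drawn: `N#Cc1cccc([C:3]2=[CH:6][CH2:9][CH2:1]2)c1>>N#Cc1cccc([C:3]([CH:6]=[CH2:9])=[CH2:1])c1`. As drawn, from left to right, this step is an electrocyclic ring opening of a cyclobutene.

What do you have at that end of the path? You have a ring of four carbon atoms with one double bond in it, joined by a single bond to a benzene ring. Walk round the small ring with me. C3 is the carbon that holds the benzene ring, and it is double-bonded to C6. C6 carries one hydrogen and is singly bonded to C9. C9 is a methylene carbon, singly bonded to C1, a second methylene carbon. C1 is bonded back to C3, and there the small ring ends.

And what do you have at the other end? The same four carbons now form an open chain, a diene, and the small ring is gone. C3 holds the benzene ring as it did, and it now bears a methylene end, C1, through a double bond. Its other neighbour is C6, which keeps its one hydrogen and is double-bonded to C9, the second methylene end.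

Which bonds change, then? C9-C1 breaks. C9-C6 rises to a double bond. C3-C1 rises to a double bond. C6-C3 drops to a single bond. Notice that no new pair of atoms is joined here: the chain of C1, C3, C6 and C9 keeps three of its links, and the fourth link of the small ring is lost.

What does this step bear at the atoms that change? Look at each in turn. C3 is the one carbon of the four with a group other than hydrogen on it, the benzene ring. C6, C9 and C1 carry hydrogens alone. The cyano group stands on the benzene ring, in the meta position relative to the bond to C3, so one ring carbon lies between the carbon that holds it and the carbon bonded to C3. The benzene ring and the cyano group are drawn the same at both ends.

Where along this path does the saddle point lie?

Energies are electronic, at B3LYP-D3(BJ)/def2-SVP in the gas phase, counted from the minimum at the reactant end of the path; how far a bond has come means the share made of its change in Wiberg bond order between the path's two ends. 35.4 kcal/mol up to the saddle point, -4.2 kcal/mol from end to end of the path. The saddle point in numbers: C9-C1 2.15 Å (bond order 0.61). At the saddle point the breaking bond has come 42% of its way; its class, 210 steps computed alike, has a median of 45%, with eight of ten from 41% to 49%: this step lies at the lower edge of that span, within a point of its end. These steps split at their median reaction energy, -9.5 kcal/mol: the more downhill half has its saddle points at a median of 46%, the other half at 43%: 3 points apart, the more downhill half the further along, but step by step no tie bears it out (a correlation of +0.08 between reaction energy and progress): in this class the two halves do not part clearly; this step is of the less downhill half. From class to class: of the 87 classes computed alike, the third whose median reaction energies are the most downhill (-107.9 kcal/mol to -31.5 kcal/mol) has its classes' saddle points at a median of 27%, the middle third 39%, the third at the uphill end (-9.5 kcal/mol to +39.7 kcal/mol) 51%; this step's class, at -9.5 kcal/mol, is of the last third; for related steps textbooks know this direction, the more downhill the earlier the saddle point, as the Hammond postulate; inside this step's own class, as said, the halves do not show it. On a next step of this step's class allow for 4 points to either side of the class's median: eight of ten or more of its steps lie within that.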